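`CC[C:6]1=[C:10](C)[C@H:2]2[N:9]=[N:3][C@:11]1(C)[N:5]=[N:1]2`

How high is the barrier for this bicyclic compound to lose dinitrogen, and how far does that number differ from one level of theory to another?

The bonds to name are C11-N5 and N1-C2, and the reaction as drawn puts them in view: `CC[C:6]1=[C:10](C)[C@H:2]2[N:9]=[N:3][C@:11]1(C)[N:5]=[N:1]2>>CC[c:6]1[c:11](C)[n:3][n:9][cH:2][c:10]1C.[N:1]#[N:5]`. Both of them break, and the drawing shows no new bond between atoms that were apart. In `CC[C:6]1=[C:10](C)[C@H:2]2[N:9]=[N:3][C@:11]1(C)[N:5]=[N:1]2` the pair N1 and N5 bridges C2 and C11, a second bridge, N9 and N3, joins the same two carbons, and a third, C6 and C10, joins them too. Cut C11-N5 and N1-C2, and N1 and N5 leave as `N#N`. The other two bridges stay and make up the six-membered ring of `CC[c:6]1[c:10](C)[cH:2][n:9][n:3][c:11]1C`, with C2, N9, N3, C11, C6 and C10 in it. The ethyl group stays on C6, the methyl groups on C10 and C11, and the hydrogen on C2. In that ring C11-N3 and C2-N9 gain double-bond character.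

As drawn, from left to right, this step is a retro-Diels-Alder loss of dinitrogen from the bicyclic adduct of an azine and an alkyne.

The saddle point of this step and the minima on both sides were optimised at B3LYP-D3(BJ)/def2-SVP, and every other level here is a single point on those structures. Two things stay open. How high does that saddle point stand above the reactant? And what does a change of level do to that height?

Here the level is B3LYP-D3(BJ)/def2-SVP in the gas phase, energies are told in electronic energy and a barrier is measured from the reactant at its lowest located minimum, save where something else is named. Take the shifts before the barriers. Begin with the level that changes the basis set alone: in electronic energy in the gas phase, the change from B3LYP-D3(BJ)/def2-SVP to B3LYP-D3(BJ)/6-31G(d)//B3LYP-D3(BJ)/def2-SVP moves the barrier, counted from the reactant at its lowest located minimum, by 0.0 kcal/mol: the two values count as about the same. Then comes a level with another functional and another basis set: in electronic energy in the gas phase, the change from B3LYP-D3(BJ)/def2-SVP to M06-2X/def2-TZVP//B3LYP-D3(BJ)/def2-SVP moves the barrier, counted from the reactant at its lowest located minimum, by 0.5 kcal/mol: the two values count as about the same. The remaining level also differs in both: in electronic energy in the gas phase, the change from B3LYP-D3(BJ)/def2-SVP to PBE0-D3(BJ)/def2-TZVP//B3LYP-D3(BJ)/def2-SVP raises the barrier, counted from the reactant at its lowest located minimum, by 1.1 kcal/mol.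

How high, then, is the barrier itself? With the saddle point and the minima on both sides kept as optimised at B3LYP-D3(BJ)/def2-SVP, the barrier in electronic energy above the reactant at its lowest located minimum in the gas phase comes to 1.3 kcal/mol at B3LYP-D3(BJ)/def2-SVP, 1.3 kcal/mol at B3LYP-D3(BJ)/6-31G(d), 1.8 kcal/mol at M06-2X/def2-TZVP and 2.4 kcal/mol at PBE0-D3(BJ)/def2-TZVP.

One question remains: how much energy lies between the two ends of the reaction? At the level of the geometry, the calculation has a reaction energy of -59.0 kcal/mol in electronic energy between the separate, relaxed molecules of the two sides at B3LYP-D3(BJ)/def2-SVP in the gas phase. The level with the other basis set has a reaction energy of -57.2 kcal/mol in electronic energy between the separate, relaxed molecules of the two sides at B3LYP-D3(BJ)/6-31G(d)//B3LYP-D3(BJ)/def2-SVP in the gas phase. Next in the order stands a reaction energy of -63.2 kcal/mol in electronic energy between the separate, relaxed molecules of the two sides at M06-2X/def2-TZVP//B3LYP-D3(BJ)/def2-SVP in the gas phase. The last level has a reaction energy of -53.8 kcal/mol in electronic energy between the separate, relaxed molecules of the two sides at PBE0-D3(BJ)/def2-TZVP//B3LYP-D3(BJ)/def2-SVP in the gas phase.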